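`CC[C:7](C)=[N+:9]=[N-:1].C[C:3]#[C:6]CO`

The bonds to be made and broken lie between the labelled atoms C7, N9, N1, C3 and C6 of `CC[C:7](C)=[N+:9]=[N-:1].C[C:3]#[C:6]CO>>CC[C@@:7]1(C)[N:9]=[N:1][C:6](CO)=[C:3]1C`. As drawn, from left to right, this step is a 1,3-dipolar cycloaddition of a diazo compound to an alkyne. The diazo compound holds a chain of three atoms, C7, N9 and N1, joined by two double bonds as drawn. C7 is the carbon end of that chain; it bears a methyl group and an ethyl group and carries no hydrogen. N9, the middle atom, has the formal positive charge, and N1, the outer atom, has the formal negative charge and bears no substituent. The alkyne has its triple bond between C3 and C6, inside a chain of four carbons. C3 bears a methyl group, and C6 bears a hydroxymethyl group, whose atoms carry no labels and whose bonds stay as drawn. Neither alkyne carbon carries a hydrogen. Two bonds form, both to the alkyne. C7-C3 forms between the carbon end of the diazo compound and the alkyne carbon with the methyl group. N1-C6 forms between the outer nitrogen and the alkyne carbon with the hydroxymethyl group. In the same step, C7-N9 drops to a single bond and C3-C6 drops to a double bond. No bond breaks: every pair of atoms joined on the left of the reaction is still joined on the right. At the saddle point the reacting atoms C7, C3, C6, N1 and N9 form a ring of five atoms. The product is one neutral molecule with a new five-membered ring of three carbons and two adjacent nitrogens, and the formal charges of the diazo compound are gone. The ring holds a double bond between the two nitrogens and a double bond between C3 and C6. C7 now bears four single bonds, to its methyl group, its ethyl group, N9 and C3, and it is a stereocentre, drawn in one configuration. Counted from the separated molecules; in this class two molecules meet at the saddle point; all at B3LYP-D3(BJ)/def2-SVP, geometries and harmonic frequencies too, as ideal gases at 298.15 K and 1 atm each. The Gibbs free energy of activation is the electronic barrier plus the changes in zero-point energy and thermal enthalpy, plus the entropy term, which is minus the temperature times the change in entropy. In electronic energy 8.3 kcal/mol, in free energy 24.2 kcal/mol: this reaction's correction comes to +15.9 kcal/mol. By itself the entropy term is +15.3 kcal/mol: two molecules that moved freely are one unit at the saddle point, and that motion is now vibration. 227 reactions counted for the class: a median correction of +12.8 kcal/mol, four in five between +11.6 kcal/mol and +14.4 kcal/mol; here it lies over that range. Among these reactions a correction of +12.8 kcal/mol brought the electronic barrier to the one in free energy, within a margin of 1.6 kcal/mol, in at least four cases in five. For this reaction the sum is 21.1 kcal/mol, the computed barrier 24.2 kcal/mol: a gap of 3.1 kcal/mol, outside the margin.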